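The forecaster could see the structures, the bonds that change, the level and the medium, but it could see no number of the calculation.

The step is drawn thus: `C(=C\C1CO[C@H]([C@@H](C=C)O)C=1[C@]([O-:10])(OCC(F)(F)F)[NH2+:3]CCC)/CCC.[O:6]=[c:2]1[nH:5]cccc1>>[OH:10][C@@](C1[C@H](OCC=1/C=C/CCC)[C@H](O)C=C)(OCC(F)(F)F)[NH:3]CCC.[c:2]1([n:5]cccc1)[OH:6]`

The drawing shows a proton relay via 2-pyridone which converts a zwitterionic tetrahedral adduct into the neutral form.

In the substrate, one carbon bears the trifluoroethoxy group, O10 with a negative formal charge, and N3 with a positive one. N3 carries H3. In the pyridone, N5 carries H5 and C2 carries O6. Two bonds form, O10-H5 and H3-O6, and two break, N3-H3 and N5-H5.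

How high should the barrier be? The forecaster reasoned that nothing would screen the two charges of the adduct. It reasoned that neutralising them should release a lot of energy and that this should hold the barrier down. The forecaster assumed that tight contacts between the two molecules should stretch both donating bonds, so that little reorganisation of the heavy atoms should remain.

Where should H5 stand at the saddle point? The forecaster judged the alkoxide oxygen O10 to be the strongest base present. It judged the N5-H5 bond to be a good donor. It argued that complete transfer of H5 alone would leave a separated ion pair, so it expected H5 to stop short of O10. It pictured H5 near the middle of the gap between N5 and O10 and somewhat closer to N5.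

What does the calculation give for the height? Numbers mean gas-phase electronic energy, measured from the minimum on the reactant side, unless noted; at the start of the path the molecules form one complex. Energies and structures are those of OrbMol v2 (a neural network potential). This step carries a reaction energy of -2.2 kcal/mol, from start to end of the path, with the products still together as one complex. For the saddle point the computation gives a 3.8 kcal/mol barrier. The blind guess of 2.5 kcal/mol for the barrier proved 1.3 kcal/mol too low. The path was followed from a single initial conformer.

Where does H3 stand at the transition state? GFN2-xTB yielded the bond orders, of Wiberg's kind. In the reactant the computation gives N3-H3 measuring 1.04 Å at the reactant end. The saddle point shows N3-H3 measuring 1.09 Å at the saddle point and a bond order of 0.73 for N3-H3. On the oxygen side of H3, the same structure has an H3-O6 length of 1.54 Å in the transition state and a bond order of 0.16 for H3-O6. The pyridone part of it carries a bond order of 1.39 for O6-C2. The product has an H3-O6 length of 1.00 Å at the end of the path.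

What, then, of H5 on the nitrogen side? The reactant has N5-H5 of length 1.05 Å at the path's start. The computed saddle point has a bond order of 0.37 for N5-H5 in the transition state and N5-H5 at 1.34 Å in the transition state. The forecast of 1.20 Å for N5-H5 turned out 0.14 Å too short. N3-H3 in the transition state, 1.09 Å, is shorter than N5-H5, 1.34 Å.

And H5 on the oxygen side? The product has an O10-H5 length of 0.99 Å at the path's product end. The saddle point carries a bond order of 0.49 for O10-H5 at the saddle point and O10-H5 at 1.16 Å at the saddle point. The guess of 1.30 Å for O10-H5 turned out 0.14 Å too long. The potential imitates ωB97M-V/def2-TZVPD. To match DFT on similar steps, the energy of the saddle point was lowered by three tenths of a kcal/mol.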